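Here is the step we take today: `C[C@H:8]1[N:3]=[N:7][CH2:5][CH:1]=[C:9]1C(F)(F)F>>C/[CH:8]=[C:9](/C(F)(F)F)[CH:1]=[CH2:5].[N:3]#[N:7]`.

Which bonds have to be made and broken? Two bonds break, C8-N3 and C5-N7, and those are the two bonds that tie the nitrogen pair to carbon. What is made? Between atoms that start apart, nothing: all the new bonding falls on pairs of atoms already joined. Read the reactant `C[C@H:8]1[N:3]=[N:7][CH2:5][CH:1]=[C:9]1C(F)(F)F` around its ring. The ring has six atoms as drawn: C8, N3, N7, C5, C1 and C9, closing back on C8. C8 carries a methyl group and one hydrogen and is a stereocentre. N3 and N7 share a double bond. C5 is a methylene carbon. C1 carries one hydrogen and shares the ring's carbon-carbon double bond with C9, and C9 carries the trifluoromethyl group.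

Now do the bookkeeping, atom by atom. What happens at C8 when C8-N3 breaks? It keeps the methyl group, its hydrogen and C9, which makes three bonds, and it needs a fourth: C8-C9 rises to a double bond. And at C5? C5-N7 breaks, C5 keeps two hydrogens and C1, and C1-C5 rises to a double bond. That leaves C1 with one bond too many, so C9-C1 drops to a single bond. What of the nitrogens? N3 and N7 are now bonded to each other alone, and N7-N3 rises to a triple bond, which gives `N#N` as a molecule of its own. The carbons end as the open chain C8, C9, C1, C5, the diene `[CH2:5]=[CH:1]/[C:9](=[CH:8]\C)C(F)(F)F`, with the methyl group on C8 and the trifluoromethyl group on C9. In the diene C8 is a stereocentre no longer: it is an alkene carbon with one hydrogen. One ring in, two molecules out.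

How high is the barrier to this step?

No structure was relaxed in a solvent: each number there rests on single points at the gas-phase geometries and is set against the gas phase; energies are electronic, at B3LYP-D3(BJ)/def2-SVP, the barrier counted from the minimum at the reactant end of the path; 0.5 kcal/mol or less counts as about the same.

The calculation finds for this step a barrier of 12.5 kcal/mol in the gas phase.

With the conductor-like model, acetonitrile raises the barrier by 2.0 kcal/mol; toluene raises it by 1.1 kcal/mol.

With SMD, acetonitrile raises the barrier by 2.8 kcal/mol; toluene raises it by 1.5 kcal/mol.

Between the conductor-like model and SMD the barrier differs most for acetonitrile: by 0.8 kcal/mol, SMD's being the higher.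

The charges are IAO charges.

The labelled atoms are the ring atoms of the reactant as drawn, C8, N3, N7, C5, C1 and C9; at them C8-N3 and C5-N7 break, C8-C9 and C1-C5 rise to double bonds, N7-N3 rises to a triple bond, and C9-C1 drops to a single bond.

Signs aside, the labelled atoms bear about as much charge at the transition state as at the reactant end of the path.

In every 100 steps computed alike whose labelled atoms bear about as much charge, signs aside, at the transition state, acetonitrile in the conductor-like model lowers the barrier in 51, raises it in 16 and leaves it about the same in 33: this step belongs to the 16 with the higher barrier; in SMD acetonitrile raises this step's barrier.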